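In `C/[C:2](O)=[CH:9]\[CH:7]=[O:4]` the carbon C2 bears a methyl group and a hydroxyl group and is drawn with a double bond to C9. C9 carries one hydrogen and is joined by a single bond to C7, the carbon of the aldehyde group, whose oxygen is O4. The four atoms C2, C9, C7 and O4 thus make an unbroken chain with a double bond drawn at each end. In the product `C[C:2]1(O)[O:4][CH:7]=[CH:9]1` the two ends of this chain are tied to each other. C2-O4 forms, and C2 keeps its methyl and hydroxyl groups while taking on a second oxygen. C2-C9 drops to a single bond. C7-C9 rises to a double bond. C7-O4 drops to a single bond. One bond forms, none breaks, and the drawn product holds a ring of four atoms. At the saddle point the reacting atoms likewise form a ring of four atoms.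

The saddle point and the minima on both sides of it were optimised at B3LYP-D3(BJ)/def2-SVP in the gas phase; every other level enters as a single point on those structures. Two questions are open. How high is the barrier of this ring closure at each of the levels? And how far does each of them stand from the value at the geometry's own level? A convention comes before any value: unless something else is named, an energy here is an electronic energy at B3LYP-D3(BJ)/def2-SVP in the gas phase, and a barrier is counted from the minimum at the reactant end of the path.

For the closure of the chain, the barrier in electronic energy above the minimum at the reactant end of the path in the gas phase, always with the saddle point and the minima on both sides as optimised at B3LYP-D3(BJ)/def2-SVP, comes to 41.4 kcal/mol at B3LYP-D3(BJ)/def2-SVP, 41.8 kcal/mol at B3LYP/def2-SVP, 41.1 kcal/mol at M06-2X/def2-TZVP and 38.3 kcal/mol at ωB97M-V/def2-TZVP.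

The reaction energies are taken in the same order of levels. The geometry's own level yields a 31.0 kcal/mol reaction energy in electronic energy between the minima at the two ends of the path at B3LYP-D3(BJ)/def2-SVP in the gas phase. The same treatment with the dispersion term left out yields a 30.8 kcal/mol reaction energy in electronic energy between the minima at the two ends of the path at B3LYP/def2-SVP//B3LYP-D3(BJ)/def2-SVP in the gas phase. The third level comes to a 24.4 kcal/mol reaction energy in electronic energy between the minima at the two ends of the path at M06-2X/def2-TZVP//B3LYP-D3(BJ)/def2-SVP in the gas phase. The fourth comes to a 24.2 kcal/mol reaction energy in electronic energy between the minima at the two ends of the path at ωB97M-V/def2-TZVP//B3LYP-D3(BJ)/def2-SVP in the gas phase.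

Now the shifts of the barrier. Set against B3LYP-D3(BJ)/def2-SVP, B3LYP/def2-SVP//B3LYP-D3(BJ)/def2-SVP moves the barrier, counted from the minimum at the reactant end of the path, by 0.4 kcal/mol, which counts as about the same, both in electronic energy in the gas phase. Set against B3LYP-D3(BJ)/def2-SVP, M06-2X/def2-TZVP//B3LYP-D3(BJ)/def2-SVP moves the barrier, counted from the minimum at the reactant end of the path, by 0.3 kcal/mol, which counts as about the same, both in electronic energy in the gas phase. Set against B3LYP-D3(BJ)/def2-SVP, ωB97M-V/def2-TZVP//B3LYP-D3(BJ)/def2-SVP lowers the barrier, counted from the minimum at the reactant end of the path, by 3.1 kcal/mol, both in electronic energy in the gas phase.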